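`C=[CH:2][N:1](O)[CH2:9][NH:3]C`

The ring in which the bonds change has four atoms at the saddle point: N1, C2, N3 and C9. The reactant `C=[CH:2][N:1](O)[CH2:9][NH:3]C` carries them in a chain. N1 bears a hydroxyl group, the vinyl carbon C2 and the methylene carbon C9; C9 in turn is joined to N3, the nitrogen of a methylamino group. The products are `O[N:1]=[CH2:9]` and `C=[CH:2][NH:3]C`. Reading one side against the other, the vinyl group changes its nitrogen. N3-C2 forms, N1-C2 breaks and C9-N3 breaks. C9-N1, drawn single in the reactant, rises to a double bond in the product that keeps the hydroxyl group. The whole change reads `C=[CH:2][N:1](O)[CH2:9][NH:3]C>>O[N:1]=[CH2:9].C=[CH:2][NH:3]C`.

The saddle point and the minima on both sides of it were optimised at B3LYP-D3(BJ)/def2-SVP in the gas phase; every other level discussed below is a single point on those structures. Two questions are open for this case. How high is the barrier of the step at the level of the optimisation? How much does that number depend on the level at which the energy is evaluated?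

A convention is needed before any energy is quoted: unless something else is named, an energy here is an electronic energy at B3LYP-D3(BJ)/def2-SVP in the gas phase, and a barrier is counted from the minimum at the reactant end of the path. For the step as optimised, the calculation finds a barrier in electronic energy above the minimum at the reactant end of the path at B3LYP-D3(BJ)/def2-SVP in the gas phase that comes to 65.7 kcal/mol. Between reactant and the pair of products stands a reaction energy in electronic energy between the minima at the two ends of the path at B3LYP-D3(BJ)/def2-SVP in the gas phase that comes to 3.0 kcal/mol.

The nearest relative by name is the same level with its dispersion term left out. Here the result is a barrier in electronic energy above the minimum at the reactant end of the path at B3LYP/def2-SVP//B3LYP-D3(BJ)/def2-SVP in the gas phase that comes to 66.6 kcal/mol. The accompanying value for the two ends of the path is a reaction energy in electronic energy between the minima at the two ends of the path at B3LYP/def2-SVP//B3LYP-D3(BJ)/def2-SVP in the gas phase that comes to 1.4 kcal/mol. On the contribution of that term, at B3LYP-D3(BJ)/def2-SVP, in electronic energy, the D3(BJ) dispersion term moves the barrier, counted from the minimum at the reactant end of the path, by 0.9 kcal/mol, which counts as about the same.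

The remaining level differs from the level of the optimisation in name on both counts. It yields a barrier in electronic energy above the minimum at the reactant end of the path at ωB97M-V/def2-TZVP//B3LYP-D3(BJ)/def2-SVP in the gas phase that comes to 62.1 kcal/mol. For the products against the reactant it returns a reaction energy in electronic energy between the minima at the two ends of the path at ωB97M-V/def2-TZVP//B3LYP-D3(BJ)/def2-SVP in the gas phase that comes to 4.6 kcal/mol. What is shown concerns these levels and this saddle point alone, and for the barrier the comparison is this: going from B3LYP-D3(BJ)/def2-SVP to ωB97M-V/def2-TZVP//B3LYP-D3(BJ)/def2-SVP, in electronic energy in the gas phase, lowers the barrier, counted from the minimum at the reactant end of the path, by 3.6 kcal/mol.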